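`CC[N+:8](=[CH2:2])[O-:4].COC(=O)OC[C:1]#[CH:7]>>CC[N:8]1[CH2:2][CH:7]=[C:1](COC(=O)OC)[O:4]1`

`CC[N+:8](=[CH2:2])[O-:4].COCC[C:1]#[CH:7]>>CC[N:8]1[CH2:2][CH:7]=[C:1](CCOC)[O:4]1`

As drawn, from left to right, either reaction is a 1,3-dipolar cycloaddition of a nitrone to an alkyne.

The methoxycarbonyloxy member and the methoxymethyl member start from the same nitrone. Its methylene carbon C2 is double-bonded to nitrogen N8, and N8 is bonded to oxygen O4. N8 carries an ethyl group and a formal plus charge, and O4 carries a formal minus charge. The partner in each member is a terminal alkyne, with hydrogen on C7 and a side chain on C1. In both members two bonds form: C2-C7 and O4-C1. C2-N8 drops to a single bond, and C7-C1, a triple bond in the alkyne, is a double bond in the product. No bond breaks as drawn.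

The one change is out on the side chain. In both alkynes C1 carries a methylene carbon, and that carbon carries the varied group: methoxycarbonyloxy in the methoxycarbonyloxy member, methoxymethyl in the methoxymethyl member. The varied group is attached one carbon away from C1, and none of its own atoms takes part in a bond that forms.

Each product is a neutral five-membered ring running N8, C2, C7, C1, O4 and back to N8, with the ethyl group still on N8 and the side chain still on C1.

Every barrier below is an electronic energy at B3LYP-D3(BJ)/def2-SVP; each structure is the one optimised in the gas phase, with the solvent model added by a single-point calculation; gaps of 1.0 kcal/mol or less are left uncalled; for either member a barrier is the height above the separated molecules. In the gas phase the barrier is 4.0 kcal/mol for the methoxycarbonyloxy member and 8.9 kcal/mol for the methoxymethyl member: the methoxycarbonyloxy member has the lower barrier, by 4.9 kcal/mol. In a conductor-like polarizable continuum model of acetonitrile one finds a barrier of 8.2 kcal/mol for the methoxycarbonyloxy member and of 12.4 kcal/mol for the methoxymethyl member; the gap is 4.2 kcal/mol, and the lower barrier is the methoxycarbonyloxy member's. Between the gas phase and the conductor-like model of acetonitrile the two barriers move by +4.2 kcal/mol (the methoxycarbonyloxy member) and +3.5 kcal/mol (the methoxymethyl member); with its sign, as the methoxymethyl member's barrier less the methoxycarbonyloxy member's, the gap reads +4.9 kcal/mol and then +4.2 kcal/mol: a move of 0.7 kcal/mol. Taking the counted pairs of the class together, 266 pairs of 274 reactions, the sizes of the moves have these medians: 4.0 kcal/mol for a barrier, 0.4 kcal/mol for a gap; for eight of ten gaps the move is 0.8 kcal/mol or less; of the 183 pairs whose gap is called in the gas phase, the order in the conductor-like model of acetonitrile is the same in 162, the reverse in 1 and too close to call in 20; the count takes in this pair too. When a further pair of the class is taken up, the gap in the gas phase stands for the gap in the conductor-like model of acetonitrile, give or take 0.8 kcal/mol in eight cases of ten; against a gap's 0.4 kcal/mol, a barrier's own median move is 4.0 kcal/mol: twice as much or more; how true the continuum model is lies outside these numbers. For this pair the gap's move is 0.7 kcal/mol: within the 0.8 kcal/mol that covers eight cases of ten; the order of the two holds, with the methoxycarbonyloxy member the lower in the gas phase as in the conductor-like model of acetonitrile.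

How often such an estimate holds was counted on some computed cases of the class; for further cases it may hold less often.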